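`[F:4][C:6][F:8].CC(C)CC(C)(C)[C:2]#[CH:9]`

Notes to self, starting from what sits at the reacting atoms. The carbon C6 of difluorocarbene carries two fluorines, F4 and F8, and has no other bond. The other molecule is a terminal alkyne: C9 is the end carbon and bears one hydrogen, while C2 is the inner carbon. C2 is bonded to a quaternary carbon, and that carbon carries two methyl groups and an isobutyl group. The step as drawn: `[F:4][C:6][F:8].CC(C)CC(C)(C)[C:2]#[CH:9]>>CC(C)CC(C)(C)[C:2]1=[CH:9][C:6]1([F:4])[F:8]`. As drawn, from left to right, this step is an addition of a singlet carbene to an alkyne (a cyclopropene forms). Two bonds form, both at C6: C6-C9 and C6-C2. C9-C2, a triple bond in the alkyne, ends up as a double bond. What is new in the product is a three-membered ring of C2, C9 and C6, with that double bond inside it. C6 now bears two fluorines and two ring bonds, C9 bears its hydrogen, and C2 bears the quaternary carbon. On geometries from B3LYP-D3(BJ)/def2-SVP throughout: electronic energies in the gas phase, with barriers from the separated molecules. The barrier of this step: 9.1 kcal/mol at M06-2X/def2-TZVP; 10.7 kcal/mol at ωB97M-V/def2-TZVP; the move, +1.6 kcal/mol. In its class 112 steps are computed alike, median move +1.6 kcal/mol; eight of ten of those steps lie between +1.0 kcal/mol and +1.9 kcal/mol: this step lies inside that span. Take what M06-2X/def2-TZVP gives for the barrier of a next step computed alike, add the class's median, and the result estimates the ωB97M-V/def2-TZVP barrier within an allowance of 0.6 kcal/mol: among the steps counted the allowance covered eight of ten or more. Before anything is added, this step's two barriers stand 1.6 kcal/mol apart; the sum comes to 10.7 kcal/mol with the median, 0.0 kcal/mol away: within the allowance. This step is one of the 112 steps counted.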